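`[Pd+:1](<-[P:6](C1CCCCC1)(C1CCCCC1)C1CCCCC1)(<-[OH:3][B-:5]([c:4]1ccc(cc1)F)(O)O)[c:2]1c(nc(n1-c1cc2ccc(O)nc2c(C)c1)C)C`

A methylated imidazolyl ring held through C2 and a borate oxygen O3 sit next to the metal in this overall neutral complex, while hydroxy groups and a fluorophenyl ring complete B5. `[Pd+:1](<-[P:6](C1CCCCC1)(C1CCCCC1)C1CCCCC1)(<-[OH:3][B-:5]([c:4]1ccc(cc1)F)(O)O)[c:2]1c(nc(n1-c1cc2ccc(O)nc2c(C)c1)C)C>>[Pd:1](<-[P:6](C1CCCCC1)(C1CCCCC1)C1CCCCC1)([c:4]1ccc(F)cc1)([c:2]1c(C)nc(n1-c1cc2c(c(C)c1)nc(O)cc2)C)<-[OH:3][B:5](O)O` Pd1 carries tricyclohexylphosphine through P6. As drawn, the step is a transmetalation from a bound boronate. The drawing leaves it out, but C4 bridges B5 and Pd1 from the start. Both geometries and energies were taken from a neural network potential, OrbMol v2. Pd1-C4 forms and C4-B5 breaks. This is one step of the cycle, from a complex treated as already formed.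

The forecaster saw a formally cationic metal with an empty site opposite P6, a site the ipso carbon C4 already occupied weakly. The ring of Pd1, O3, B5 and C4 looked preorganised, which promised little reorganisation and no departing ligand. Fluorine made the aryl a little less nucleophilic, yet the oxygen donors left B5 strongly willing to release it, and the forecaster therefore anticipated a modest barrier, kept from being negligible by ring strain and by crowding from the phosphine and the ortho-methylated imidazolyl. At the saddle point the aryl was pictured sliding from boron to palladium while B5 flattened towards trigonal, with the forming bond tightening only a little and staying slightly longer than its final value, and the breaking bond stretching enough to give an early to central saddle point. The forecaster credited the reaction with neutralising the charge separation between palladium and boron, with a strong bond from metal to aryl, and with a neutral boron under full oxygen donation. Against this stood O3 as a weak donor opposite C2 and the aryl opposite the phosphine, both costing some stability, and the balance was still judged clearly exothermic.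

The calculated path now tests each of these reasons. The potential aims to copy ωB97M-V with def2-TZVPD. At the saddle point the four atoms on Pd1 pair off, C4 across from P6 and O3 across from C2. At the transition state Pd1-C4 measures 2.17 Å; it is 2.40 Å in the form it leaves and 2.05 Å in the form it reaches. For the forming bond at the saddle point the guess was 2.20 Å, 0.03 Å too long. In the form it leaves C4-B5 is 1.65 Å, at the saddle point 1.96 Å. For the breaking bond at the saddle point the guess was 1.85 Å, 0.11 Å too short. The sum of the three oxygen-boron-oxygen angles at B5 moves from 328° through 341° at the transition state to 360°. In the form it leaves the angle Pd1-C4-B5 is 85°, at the transition state 77°. In the form it leaves the angle C2-Pd1-O3 is 172°, at the saddle point 166°, in the form it reaches 170°. Pd1-O3 goes from 2.12 Å in the form it leaves to 2.14 Å in the transition state. Pd1-P6 runs from 2.25 Å in the form it leaves to 2.31 Å in the transition structure and to 2.38 Å in the form it reaches. Counting starts at the starting form, in gas-phase electronic energy. The step requires a climb of 13.1 kcal/mol to the saddle point. The barrier is that of one starting conformer. The guess of 12.0 kcal/mol for the barrier proved 1.1 kcal/mol too low. The step ends 8.3 kcal/mol below its start. The guess of -15.0 kcal/mol for the end minus the start proved 6.7 kcal/mol too low. The end form faces a return barrier of 21.4 kcal/mol.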